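One azide, `C=C[N:5]=[N+:1]=[N-:9]`, and one alkene, `CC(=O)O[CH:8]=[C:2](C)C`, can join in two ways. What separates the two ways is which end of the azide meets which end of the alkene. The azide is a chain of three nitrogens: N5 carries the vinyl group, N1 stands in the middle with the formal positive charge, and N9 is the terminal atom with the formal negative charge. The alkene has two unlike carbons in its double bond. C8 carries a hydrogen and the oxygen of the acetate group, and C2 carries two methyl groups.

Which bonds does each way make? On the methyl-bearing carbon at substituted nitrogen path, N5-C2 and N9-C8 form, as in `C=C[N:5]=[N+:1]=[N-:9].CC(=O)O[CH:8]=[C:2](C)C>>C=C[N:5]1[N:1]=[N:9][C@H:8](OC(C)=O)[C:2]1(C)C`. On the methyl-bearing carbon at terminal nitrogen path the pairing is crossed: N5-C8 and N9-C2 form, as in `C=C[N:5]=[N+:1]=[N-:9].CC(=O)O[CH:8]=[C:2](C)C>>C=C[N:5]1[N:1]=[N:9][C:2](C)(C)[C@@H:8]1OC(C)=O`. Two bonds form on each path, and the atoms that take part are the same five. C2-C8 drops to a single bond in both, and N5-N1 drops to a single bond in both.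

What do the two products look like? Each is a five-membered ring of N5, N1, N9, C8 and C2, with a double bond between N1 and N9 and the vinyl group still on N5. In `C=C[N:5]1[N:1]=[N:9][C@H:8](OC(C)=O)[C:2]1(C)C` the ring neighbour of N5 is C2, with its two methyl groups, and C8 with its acetate group is bonded to N9. In `C=C[N:5]1[N:1]=[N:9][C:2](C)(C)[C@@H:8]1OC(C)=O` the places are exchanged: C8 is bonded to N5 and C2 is bonded to N9. Each ring is drawn free of formal charges.

The structures leave the rest open. How high is the barrier on each path? What does each transition state look like, and where do the two part?

Each path runs through one transition state, in which the reacting atoms form a ring of five atoms. For the energies, barriers are counted from the separated molecules; unless something else is named they are given in electronic energy, in the gas phase, at ωB97M-V/def2-TZVP//B3LYP-D3(BJ)/def2-SVP. With that convention in place, going from the methyl-bearing carbon at substituted nitrogen path to the methyl-bearing carbon at terminal nitrogen path lowers the barrier in electronic energy above the separated molecules at ωB97M-V/def2-TZVP//B3LYP-D3(BJ)/def2-SVP in the gas phase by 2.2 kcal/mol, from 22.3 kcal/mol to 20.1 kcal/mol. On this comparison, the methyl-bearing carbon at terminal nitrogen path is favoured over the methyl-bearing carbon at substituted nitrogen path, of the paths computed.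

What do the two transition states look like? For bonds and charges, bond orders are Wiberg bond orders in the IAO basis and charges are IAO charges, at B3LYP-D3(BJ)/def2-SVP. The transition state is early in both paths. In their overall build, the two paths are about the same in the mean share of their change in bond order that the two forming bonds have made, the charge on N5, the charge on N9 and the synchronicity, all at the transition state.

Where, then, do they part? The paths differ in which carbon meets which nitrogen, and the charges on the two alkene carbons can be read with that in mind. Take the methyl-bearing carbon at substituted nitrogen path, where C2 meets N5 and C8 meets N9: the calculation finds 0.07 e on C2 at the transition state of the methyl-bearing carbon at substituted nitrogen path and 0.03 e on C8. Then take the methyl-bearing carbon at terminal nitrogen path, where C8 meets N5 and C2 meets N9: here stand 0.07 e on C8 at the transition state of the methyl-bearing carbon at terminal nitrogen path and 0.02 e on C2.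

Then come the two rings themselves, `C=CN1N=N[C@H](OC(C)=O)C1(C)C` and `C=CN1N=NC(C)(C)[C@@H]1OC(C)=O`. Set beside each other, the reaction energy in electronic energy between the separate, relaxed molecules of the two sides at ωB97M-V/def2-TZVP//B3LYP-D3(BJ)/def2-SVP in the gas phase on the methyl-bearing carbon at substituted nitrogen path, -32.6 kcal/mol, is higher than that on the methyl-bearing carbon at terminal nitrogen path, -37.4 kcal/mol.

And the barriers at the level used for the geometries? The barrier in electronic energy above the separated molecules at B3LYP-D3(BJ)/def2-SVP in the gas phase on the methyl-bearing carbon at substituted nitrogen path, 15.7 kcal/mol, is higher than that on the methyl-bearing carbon at terminal nitrogen path, 13.2 kcal/mol.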